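`O=[S:7]1(=O)[CH2:2][CH:4]=[CH:8][C@H:9]1F>>O=[S:7]=O.F/[CH:9]=[CH:8]\[CH:4]=[CH2:2]`

`O=[S:7]1(=O)[CH2:2][CH:4]=[CH:8][C@@H:9]1c1ccc(Cl)cc1>>O=[S:7]=O.Clc1ccc(/[CH:9]=[CH:8]\[CH:4]=[CH2:2])cc1`

The two reactions drawn here belong to one class: read from left to right, each is a cheletropic loss of sulfur dioxide from a 3-sulfolene to a diene.

What stays the same in the fluoro member and the 4-chlorophenyl member is the ring: five atoms, one sulfur and four carbons, with two oxygens on the sulfur and one carbon-carbon double bond in it. Going round from the sulfur: S7 is bonded to the methylene carbon C2, C2 to C4, C4 is doubly bonded to C8, C8 is bonded to C9, and C9 is bonded back to S7. Two bonds break, C2-S7 and C9-S7, both at the sulfur. No pair of unbonded atoms becomes bonded. Along the carbon chain the double bond changes place: C2-C4 rises to a double bond, C8-C9 rises to a double bond, and C4-C8 drops to a single bond. The one group that is changed sits directly on C9, an atom that loses a bond to S7: a fluorine atom in the fluoro member, a 4-chlorophenyl ring in the 4-chlorophenyl member. That ring's chlorine stands para to the ring carbon attached to C9. Each reaction gives two products. One is sulfur dioxide, S7 with its two oxygens. The other is a diene on the chain C2, C4, C8, C9, with a methylene end at C2 and the changed group still on C9.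

Every barrier below is computed at B3LYP-D3(BJ)/def2-SVP in the gas phase; either member's barrier starts from the reactant at its lowest located minimum; two barriers that lie 1.0 kcal/mol or less apart count as too close to call; the geometries come from B3LYP-D3(BJ)/def2-SVP for both kinds of energy, the harmonic frequencies from the same level; zero-point-corrected means that the zero-point energy of the harmonic vibrations is added to the electronic energy.

The fluoro member comes to a barrier of 17.5 kcal/mol in electronic energy, the 4-chlorophenyl member to one of 19.1 kcal/mol; the fluoro member's is the lower by 1.6 kcal/mol.

In the zero-point-corrected energy the calculation gives 15.7 kcal/mol for the fluoro member and 17.3 kcal/mol for the 4-chlorophenyl member, a gap of 1.6 kcal/mol with the fluoro member as the lower.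

The change from electronic energy to the zero-point-corrected energy moves the fluoro member's barrier by -1.8 kcal/mol and the 4-chlorophenyl member's by -1.8 kcal/mol; the gap, the 4-chlorophenyl member's barrier less the fluoro member's, stays at +1.6 kcal/mol: unchanged to the tenth.

Across 397 counted pairs of 293 reactions in this class, 1.9 kcal/mol is the median size of a barrier's move and 0.2 kcal/mol that of a gap's; eight of ten gaps move by 0.3 kcal/mol or less; the order that is called in electronic energy, in 225 pairs, stands in the zero-point-corrected energy in 211, is turned round in none and is too close to call in 14; this pair is among those counted.

When a further pair of the class is taken up, the estimate of the gap in the zero-point-corrected energy is the gap in electronic energy, to within 0.3 kcal/mol in eight cases of ten; the barriers themselves move at least twice as far: 1.9 kcal/mol in the median against 0.2 kcal/mol; none of these numbers says how accurate the harmonic treatment is.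

Worked on this pair: a move of 0.0 kcal/mol, within the allowance of 0.3 kcal/mol; the order of the two holds, with the fluoro member the lower in electronic energy as in the zero-point-corrected energy.

How often such an estimate holds was counted on some computed cases of the class; for further cases it may hold less often.

Outside that comparison, on the same geometries, the more reliable ωB97M-V/def2-TZVP gives electronic barriers of 31.9 kcal/mol for the fluoro member and 34.4 kcal/mol for the 4-chlorophenyl member.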